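`CC(=O)c1cccc([C:8]#[N+:4][S-:5])c1.[CH2:2]=[CH2:7]>>CC(=O)c1cccc([C:8]2=[N:4][S:5][CH2:7][CH2:2]2)c1`

`O=C(c1cccc([C:8]#[N+:4][S-:5])c1)C(F)(F)F.[CH2:2]=[CH2:7]>>O=C(c1cccc([C:8]2=[N:4][S:5][CH2:7][CH2:2]2)c1)C(F)(F)F`

The two reactions shown share their class: either one, taken from left to right as drawn, is a 1,3-dipolar cycloaddition of a nitrile sulfide to an alkene.

Both reactions start from the same small partner, ethene, with C2 and C7 as its two carbons. In both, the other molecule carries the same working end on a benzene ring: a nitrile sulfide group, with C8 on the ring, then N4 with a formal plus charge, then S5 with a formal minus charge. The left-hand side of each reaction is these two separate molecules. The right-hand side is one molecule.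

Two bonds are new on the right: C8-C2 and S5-C7. C2-C7, a double bond on the left, drops to a single bond. C8-N4, a triple bond on the left, is a double bond on the right. The formal charges on N4 and S5 are gone. Each product has a new five-membered ring. All of this is the same in the acetyl member and the trifluoroacetyl member.

The one group that is changed is the end of the ketone: the methyl group of the acetyl member is a trifluoromethyl group in the trifluoroacetyl member. On both sides of each reaction it stands on the carbonyl carbon, and that carbon stands on the benzene ring, meta to the ring carbon that holds C8. Seen from the atoms whose bonds change, the group sits further off. The carbonyl carbon and three ring carbons lie between it and C8.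

For both members the reaction energy is taken between the separate, relaxed molecules of the two sides, right-hand side less left-hand side; reaction energies are ranked with their signs, the more negative being the lower, and not ranked at 1.0 kcal/mol or less apart; neither kind of energy has structures of its own: structures and harmonic frequencies are those of B3LYP-D3(BJ)/def2-SVP; the four reaction energies are computed at B3LYP-D3(BJ)/def2-SVP for the gas phase; each free energy is that of ideal gases at 1 atm and 298.15 K; where two molecules become one, the free motion of two is traded for vibration in one, and the entropy so lost puts the reaction energy in free energy above the electronic one. The reaction energies in electronic energy are -46.8 kcal/mol (the acetyl member) and -48.1 kcal/mol (the trifluoroacetyl member): a difference of 1.3 kcal/mol, and the trifluoroacetyl member lies lower. For the reaction energy in free energy the calculation returns -30.5 kcal/mol for the acetyl member and -31.7 kcal/mol for the trifluoroacetyl member: a difference of 1.2 kcal/mol, and the trifluoroacetyl member lies lower. Subtracting the acetyl member's reaction energy from the trifluoroacetyl member's gives the energy of a formal exchange: the trifluoroacetyl member's reaction forwards, the acetyl member's backwards. Between electronic energy and free energy the shifts in reaction energy are +16.3 kcal/mol for the acetyl member, +16.4 kcal/mol for the trifluoroacetyl member; the difference between the two changes by 0.1 kcal/mol, from -1.3 kcal/mol to -1.2 kcal/mol. The count for this class covers 1,131 pairs built from 621 reactions: a reaction energy shifts by 17.4 kcal/mol in the median, a difference by 0.7 kcal/mol (sizes only); eight in ten differences change by 1.4 kcal/mol at most; ranking is possible in electronic energy for 879 pairs: in free energy the ranking comes out the same in 802, opposite in none, too close to call in 77; that count includes this pair. Looking ahead to the next pair of this class, the difference in free energy can be put equal to the one in electronic energy, a rule that is off by 1.4 kcal/mol or less eight times out of ten; of the 879 ranked pairs the ranking survives in 802; for a single reaction energy the median shift is 17.4 kcal/mol, two times the difference's 0.7 kcal/mol or more; the counts compare one setting with the other and give no verdict on the harmonic treatment. This pair's own difference changes by 0.1 kcal/mol between the two settings, within the rule's 1.4 kcal/mol; in electronic energy as in free energy, the lower reaction energy belongs to the trifluoroacetyl member.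

How often such an estimate holds was counted on some computed cases of the class; for further cases it may hold less often.

The electronic reaction energies are better taken from ωB97M-V/def2-TZVP, which on the same geometries gives -54.3 kcal/mol for the acetyl member and -55.8 kcal/mol for the trifluoroacetyl member.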